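The bond to be broken in `C/[N:7]=[C:2](\C)[O:8][c:9]1ccc(Br)cc1>>C[N:7]([C:2](C)=[O:8])[c:9]1ccc(Br)cc1` is C9-O8. The new bond to be made is C9-N7. As drawn, from left to right, this step is a Chapman rearrangement. The reactant is an aryl imidate. C2 carries a methyl group, a single bond to O8 and a double bond to N7, and N7 carries a methyl group of its own. O8 links C2 to the ring carbon C9, and a bromine atom stands para to C9 on the benzene ring. In the same step, C9 passes from O8 to N7. O8-C2 rises to a double bond, and C2-N7 drops to a single bond. The product is a tertiary amide, in which N7 bears three carbon substituents: its methyl group, the carbonyl carbon C2 and the ring carbon C9. O8 is now the carbonyl oxygen, bonded to C2 alone. No structure was relaxed in a solvent model: each such model acts on the gas-phase geometries as they are; barriers are told in electronic energy, at B3LYP-D3(BJ)/def2-SVP; as its zero a barrier has the reactant at its lowest located minimum. This step's barrier stands at 40.1 kcal/mol in the gas phase and at 38.5 kcal/mol in a conductor-like polarizable continuum model of toluene; that makes a shift of -1.6 kcal/mol. Across the 151 steps counted in this class, the median of the shifts is -1.1 kcal/mol, and -1.9 kcal/mol to -0.6 kcal/mol is the span of eight in ten; this step belongs to those counted and lies within that span. If a further step of this class is in question, to get the barrier in the conductor-like model of toluene, take 1.1 kcal/mol off the one in the gas phase; the margin on that is 0.8 kcal/mol, the farthest that the span runs from its median; the margin tells how well the one medium's barrier can stand in for the other's, nothing on the continuum model's accuracy; the margin of this class is larger than half of its median shift (0.8 kcal/mol against 1.1 kcal/mol): in eight of ten counted steps the barrier shifts the same way, by -1.9 kcal/mol at one end and -0.6 kcal/mol at the other. Worked through for this step, 40.1 kcal/mol less 1.1 kcal/mol equals 39.0 kcal/mol, while the conductor-like model of toluene gives 38.5 kcal/mol; the two lie 0.5 kcal/mol apart, inside the margin; the barrier in the gas phase, left as it is, lies 1.6 kcal/mol from the value computed in the conductor-like model of toluene.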